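`c1csc([C:2]#[N+:4][O-:7])c1.C/[CH:9]=[CH:8]\CC#N`

The ring we circle on the board has five atoms at the transition state, C2, N4, O7, C9 and C8, and it belongs to this reaction: `c1csc([C:2]#[N+:4][O-:7])c1.C/[CH:9]=[CH:8]\CC#N>>C[C@@H:9]1[O:7][N:4]=[C:2](c2cccs2)[C@@H:8]1CC#N`. The step drawn here, read from left to right, is a 1,3-dipolar cycloaddition of a nitrile oxide to an alkene. Let us read the two molecules slowly. On the left, C2 carries the sulfur-containing ring and is joined to N4, which bears a formal positive charge, and N4 is joined to O7, which bears a formal negative charge. On the right, C9 carries a methyl group, C8 carries a methylene with the cyano group on it, and the two carbons share a double bond. In the product, C2-C8 forms and O7-C9 forms in the same step, C2-N4 drops to a double bond, and C8-C9 drops to a single bond.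

Now the questions for the board. How high is the climb to that saddle point? From which minimum do we count it? How far does the number move when the geometries stay and the level of theory changes? And what does a continuum medium do to it?

We begin by fixing our convention: unless something else is named, barriers are counted from the separated molecules and given in electronic energy, in the gas phase, at ωB97M-V/def2-TZVP//B3LYP-D3(BJ)/def2-SVP. Counted this way, the calculation gives a barrier of 12.6 kcal/mol at ωB97M-V/def2-TZVP//B3LYP-D3(BJ)/def2-SVP in the gas phase, in electronic energy, above the separated molecules. The two partners also form a complex, and that minimum at the reactant end of the path is a starting point of its own. From there, the same saddle point carries a barrier of 17.9 kcal/mol at ωB97M-V/def2-TZVP//B3LYP-D3(BJ)/def2-SVP in the gas phase, in electronic energy, above the complex of the two partners. How far apart do the two zeros lie at the level of the geometries?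

Counted from the complex of the two partners the barrier in electronic energy at B3LYP-D3(BJ)/def2-SVP in the gas phase is 7.7 kcal/mol higher than counted from the separated molecules. The depth of the complex is no sharp number here: in a double-zeta basis close partners borrow each other's basis functions, and that lowers both the complex and the transition state by a few kcal/mol against the separated molecules.

Now we keep every structure as it stands and vary the method alone. Side by side, with the saddle point and the minima on both sides kept as optimised at B3LYP-D3(BJ)/def2-SVP, the barrier in electronic energy above the separated molecules in the gas phase comes to 8.0 kcal/mol at B3LYP-D3(BJ)/def2-SVP, 17.0 kcal/mol at B3LYP/6-31G(d), 11.0 kcal/mol at B3LYP-D3(BJ)/def2-TZVP and 12.6 kcal/mol at ωB97M-V/def2-TZVP. We can also write two of these gaps as shifts. With B3LYP-D3(BJ)/def2-SVP as the reference, B3LYP/6-31G(d)//B3LYP-D3(BJ)/def2-SVP gives a barrier, counted from the separated molecules, that is 9.0 kcal/mol higher, in electronic energy in the gas phase. With B3LYP-D3(BJ)/def2-SVP as the reference, B3LYP-D3(BJ)/def2-TZVP//B3LYP-D3(BJ)/def2-SVP gives a barrier, counted from the separated molecules, that is 3.0 kcal/mol higher, in electronic energy in the gas phase.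

Last on the board come four continuum settings. Here, the barrier, counted from the separated molecules, rises by 1.5 kcal/mol on the way from the gas phase into a conductor-like polarizable continuum model of acetonitrile, at B3LYP-D3(BJ)/def2-SVP, in electronic energy. Next, the barrier, counted from the separated molecules, rises by 1.9 kcal/mol on the way from the gas phase into the SMD (solvation model based on density) continuum model of acetonitrile, at B3LYP-D3(BJ)/def2-SVP, in electronic energy. Then the barrier, counted from the separated molecules, moves by 1.0 kcal/mol on the way from the gas phase into a conductor-like polarizable continuum model of toluene, at B3LYP-D3(BJ)/def2-SVP, in electronic energy: the two values count as about the same. For the remaining setting, the barrier, counted from the separated molecules, rises by 2.5 kcal/mol on the way from the gas phase into the SMD (solvation model based on density) continuum model of toluene, at B3LYP-D3(BJ)/def2-SVP, in electronic energy.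

And where does the step lead? The path ends with a reaction energy of -45.6 kcal/mol at ωB97M-V/def2-TZVP//B3LYP-D3(BJ)/def2-SVP in the gas phase, in electronic energy, between the minima at the two ends of the path. The calculation also has a reaction energy of -36.2 kcal/mol at B3LYP-D3(BJ)/def2-SVP in the gas phase, in electronic energy, between the minima at the two ends of the path.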